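`C/[CH:8]=[N+:9](/C)[O-:4].FC(F)[C:7](C1CC1)=[O:5]`

Two new bonds have to be made, C8-O5 and O4-C7, in the reaction drawn as `C/[CH:8]=[N+:9](/C)[O-:4].FC(F)[C:7](C1CC1)=[O:5]>>C[C@@H:8]1[N:9](C)[O:4][C@@:7](C(F)F)(C2CC2)[O:5]1`. The step drawn here, read from left to right, is a 1,3-dipolar cycloaddition of a nitrone to a carbonyl group. On the left stand two separate molecules. One is the nitrone, in which C8 is double-bonded to N9, and N9 also bears O4. The nitrone has a formal plus charge on N9 and a formal minus charge on O4. At C8 sit a methyl group and one hydrogen. The other molecule is a ketone, with C7 double-bonded to O5, and at C7 sit a difluoromethyl group and a cyclopropyl group. On the right stands one molecule. The nitrone carbon C8 takes the carbonyl oxygen O5 as a new partner, and the nitrone oxygen O4 takes the carbonyl carbon C7. No pair of atoms comes apart in this step: C8-N9 drops to a single bond, and O5-C7 drops to a single bond. The product holds a five-membered ring of two carbons, two oxygens and one nitrogen. It carries no formal charges. Both C7 and C8 are stereocentres in the product, each drawn with a defined configuration. A reaction energy here is the product side's energy less the reactant side's, taken between the separate, relaxed molecules of the two sides; the geometries, the harmonic frequencies and the energies all come from one level, B3LYP-D3(BJ)/def2-SVP in the gas phase; throughout this class two molecules become one; 298.15 K, every species an ideal gas at 1 atm. This step's reaction energy: -18.5 kcal/mol in electronic energy, -0.3 kcal/mol in free energy; the correction is +18.2 kcal/mol. Two molecules end as one, so free motion has turned into vibration: the entropy term alone comes to +15.9 kcal/mol; zero-point energy and thermal enthalpy make up the other +2.3 kcal/mol of the correction. Class aside, over 22,021 computed steps in which two molecules become one, none larger than 28 non-hydrogen atoms, +18.1 kcal/mol is the median correction, and from +16.1 kcal/mol to +19.7 kcal/mol lie four in five; a step of an unknown class can go by this: add 18.1 kcal/mol to its electronic reaction energy, give or take 2.0 kcal/mol. That count is mostly of cycloadditions, though, and a whole class of any kind can lie outside its margin, often at about 15 kcal/mol. Within the class, over 36 counted steps, the correction has its median at +18.1 kcal/mol; +17.3 kcal/mol to +18.7 kcal/mol holds four of five; this step's own correction lies inside that range. The reaction energy in free energy of a further step of this class is estimated by its electronic reaction energy plus 18.1 kcal/mol, the margin being 0.8 kcal/mol (how far that range reaches from its median); what the margin covers is the correction's spread, not the error of a reaction energy. On this step, by the count of molecules alone, -18.5 kcal/mol plus 18.1 kcal/mol gives -0.4 kcal/mol, 0.1 kcal/mol from the computed -0.3 kcal/mol: inside the count's margin of 2.0 kcal/mol. With the class known, -18.5 kcal/mol plus 18.1 kcal/mol comes to -0.4 kcal/mol, which leaves 0.1 kcal/mol to the computed -0.3 kcal/mol, inside the class's margin of 0.8 kcal/mol; of the two rules neither lands nearer.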